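The bonds to be made and broken carry the labels of the reaction `C[S@@:6](=[O:1])[CH2:5][CH2:2]CC#N>>C[S:6][OH:1].N#CC[CH:2]=[CH2:5]`, and they are H2-O1, H2-C2 and C5-S6. The step drawn here, read from left to right, is a sulfoxide syn elimination. The reactant `C[S@@:6](=[O:1])[CH2:5][CH2:2]CC#N` is one open chain, with a cyano group at one end and a methyl group on sulfur at the other. As drawn, S6 carries three groups: the methyl group, O1 through a double bond, and the methylene carbon C5; the drawing also specifies the configuration at S6. C5 bears two hydrogens and links S6 to C2. C2 is a methylene carbon as well: one of its two hydrogens is named H2, and its remaining substituent is a cyanomethyl group. Traced through the bonds, the reacting atoms run O1, S6, C5, C2, H2, which places O1 and H2 at the two ends of one unbranched path. The one bond that forms, H2-O1, joins those two ends. H2-C2 and C5-S6 are the two bonds that break, and C2-C5, single in the reactant, rises to a double bond. No bond within the methyl group or the cyanomethyl group changes, and no drawn structure has a formal charge. One molecule gives two: `C[S:6][OH:1]` and `[CH2:5]=[CH:2]CC#N`. The species `C[S:6][OH:1]` is methanesulfenic acid, in which S6 is singly bound to O1 and O1 now bears the former H2. In `[CH2:5]=[CH:2]CC#N`, the new double bond joins C2 and C5: C5 is a terminal methylene end, and C2 bears one hydrogen and the cyanomethyl group. On geometries from B3LYP-D3(BJ)/def2-SVP throughout: electronic energies in the gas phase, with barriers from the reactant at its lowest located minimum. -1.0 kcal/mol: by so much this step's barrier moves from B3LYP/def2-SVP, 23.6 kcal/mol, to B3LYP-D3(BJ)/def2-SVP, 22.6 kcal/mol. That move has a median of +0.7 kcal/mol in its class (62 steps computed alike) and runs from -0.3 kcal/mol to +1.4 kcal/mol in eight of ten: this step lies under the lower end of that span. The barrier at B3LYP/def2-SVP with the class's median added came within 1.0 kcal/mol of the barrier at B3LYP-D3(BJ)/def2-SVP in eight of ten or more of these steps: allow for as much on a next step of the class. For this step the sum did not come within the allowance: 24.3 kcal/mol, 1.7 kcal/mol from its barrier at B3LYP-D3(BJ)/def2-SVP; without the median added the miss is 1.0 kcal/mol; this step is one of the 62 steps counted. The def2-SVP basis is too small for the bonds of oxidised sulfur. On the same geometries the more reliable ωB97M-V/def2-TZVP gives this step a barrier of 35.2 kcal/mol.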